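Question: for the step `[C@H]1(O)CN[C@H](CN[C@H](c2[cH:8][cH:3][c:9](cc2)OCC=C)CO)[C@H]1O.[CH3:6]>>[C:9]1(OCC=C)=CC=C([CH:8][C@H:3]1[CH3:6])[C@H](CO)NC[C@@H]1[C@H]([C@@H](O)CN1)O`, how high does the barrier lie, and how long is C3-C6 at the transition state?

A forecaster could see the structures of both sides, the bonds that change and the medium; it could see no number of the calculation. The drawings show a ring of six carbons in the substrate, with the allyloxy group on C9 and the side chain with its amine and hydroxyl groups on the ring carbon opposite. C3 bears hydrogen and stands between C9 and C8. In the product, the methyl carbon C6 is bonded to C3, so C3-C6 forms, and C3 carries both the methyl group and its hydrogen. C3-C8 and C9-C3 drop to single bonds, and the unpaired electron is drawn on C8. As drawn, the step is an addition of a small carbon radical to a carbon of a six-membered aromatic ring.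

The forecaster reasoned that the main cost would be the partial loss of the ring's aromatic stabilisation, offset by the new carbon-carbon bond. It expected the unpaired electron to spread over C8, C9 and the ring carbon para to C3. It reasoned that polar effects should be modest for a small, nearly neutral radical. The forecaster argued that this spin delocalisation should outweigh the electron richness of the ring. It judged the side chain too remote to matter electronically. It thought the oxygen on C9 would give a little stabilisation to the developing radical, so the barrier should lie slightly under that of benzene. The forecaster pictured an early transition state for an exothermic addition, with the forming bond remaining long.

On the calculated side, the measure is gas-phase electronic energy, from the separated molecules. Both energies and geometries are those of the neural network potential OrbMol v2.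

The addition of the methyl radical to C3 carries a 7.5 kcal/mol barrier. The blind forecast of 7.2 kcal/mol for the barrier lies 0.3 kcal/mol under the calculated value. For the step as a whole the computation gives a reaction energy that comes to -16.8 kcal/mol between the separate, relaxed molecules of both sides. The barrier rests on one starting conformer.

Now the geometry. The ring bonds at C3 show C3-C8 of length 1.39 Å at the reactant end and a C9-C3 distance of 1.39 Å at the path's start. On the other side of the step stand a C3-C8 distance of 1.50 Å at the path's end, a C9-C3 distance of 1.50 Å at the end of the path and a C3-C6 distance of 1.55 Å at the path's product end. Between these two pictures lie a C3-C8 distance of 1.41 Å in the transition state, a C9-C3 distance of 1.42 Å in the transition state and a C3-C6 distance of 2.17 Å at the transition state. The guess of 2.30 Å for C3-C6 is 0.13 Å longer than the calculated value. The potential approximates ωB97M-V/def2-TZVPD. To match DFT on similar steps, the energy of the separated reactants was raised by four tenths of a kcal/mol.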